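Faced with `c1c(cc(Cl)c(c1)Cl)[C@H]1n2nccc2NC(C)=C1c1n(C)c2c(ccc[c:5]2[Cl:8])n1.C[S-:3]>>Clc1c(ccc([C@@H]2C(=C(C)Nc3n2ncc3)c2n(C)c3c(ccc[c:5]3[S:3]C)n2)c1)Cl.[Cl-:8]`, the forecaster thought about where negative charge would go in the six-membered ring. The drawing shows an attack by an anion on an aromatic carbon that bears a halogen.

In the substrate Cl8 is bonded to C5, a carbon of a six-membered ring. That ring is fused to a five-membered ring with two nitrogens, one of which bears a methyl group. The methanethiolate carries a formal negative charge on S3. In the products S3 is bonded to C5 and keeps its methyl group, and Cl8 stands apart as chloride. C5-S3 forms and C5-Cl8 breaks.

The forecaster reasoned that charge entering at C5 would land on the neighbouring fusion carbon and on the ring carbons ortho and para to C5. It reasoned that this charge would miss the imine nitrogen and that the amine-type nitrogen would donate charge and accept none. The forecaster concluded that the ring would be only weakly activated, with no nitro-like acceptor to help. It expected no true sigma-adduct intermediate and pictured one saddle point with sulfur arriving as chloride departed. The forecaster judged thiolate to be a soft and fairly weak carbon nucleophile in the gas phase, with its charge concentrated. The forecaster argued that contacts with acidic hydrogens might deepen the reactant minimum. The forecaster inferred that the barrier would stand above those of activated arenes. The forecaster reasoned that the large radius of sulfur and a loose displacement should keep C5-S3 well above its final length at the transition state. It expected C5-Cl8 to be clearly stretched there as well.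

Now to the calculation. Both geometries and energies come from a neural network potential named OrbMol v2. The zero is the partners' complex, with gas-phase electronic energy.

How high is this step? The calculation arrives at a barrier that comes to 21.5 kcal/mol. The blind guess of 27.0 kcal/mol for the barrier lies 5.5 kcal/mol over the calculated value. Next comes a reaction energy of -27.3 kcal/mol between the two end minima, with the products together as one complex. The barrier starts from one arrangement and conformer of the partners, and a lower one is not ruled out.

What of the two bonds? GFN2-xTB supplied both the charges and the Wiberg bond orders. The saddle point carries C5-S3 with a bond order of 0.39 in the transition state, beside C5-Cl8 with a bond order of 0.86.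

On the sulfur side, the product has C5-S3 measuring 1.78 Å at the path's end. The optimised saddle point has a C5-S3 distance of 2.32 Å in the transition state. The guess of 2.15 Å for C5-S3 is 0.17 Å shorter than the calculated value.

On the chlorine side, the substrate has a C5-Cl8 distance of 1.74 Å at the path's start. The saddle point shows C5-Cl8 measuring 1.83 Å at the saddle point. The guess of 2.10 Å for C5-Cl8 is 0.27 Å longer than the calculated value. The potential imitates ωB97M-V/def2-TZVPD. One shift fitted to DFT on related steps lowered the energy of the saddle point by three tenths of a kcal/mol.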